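`CC1=[C:1]([CH:2]=[C:9]=O)[C:6](=O)C1`

Question: how does the acyl carbon C6 of `CC1=[C:1]([CH:2]=[C:9]=O)[C:6](=O)C1` travel from C1 to C9, and what does the journey cost?

Start with the drawn structures. In the labelled reactant `CC1=[C:1]([CH:2]=[C:9]=O)[C:6](=O)C1`, C6 is a carbonyl carbon inside a four-membered ring. Its ring neighbours are C1 and a methylene group. C1 is one end of the ring double bond, whose other end carries a methyl group. C1 also carries a side chain, which begins at C2, a carbon with one hydrogen, and goes on to C9, the carbon that is doubly bonded both to C2 and to the terminal oxygen. In the product `CC1=[C:1]=[CH:2][C:9](=O)[C:6](=O)C1` the ring has six members. There C9 and C6 are neighbouring carbonyl carbons, and C1 has a double bond on each side.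

The bond list can be read from this comparison. C6-C9 forms. C6-C1 breaks. C2-C1 rises to a double bond, and C9-C2 drops to a single bond. At the transition state the reacting atoms C1, C2, C9 and C6 make up a ring of four atoms.

From the structures alone, the forecaster reasoned that the small ring would make C6-C1 easy to stretch. It expected this bond to lengthen before the C6-C9 contact tightened, with the new bond completing on the descent. The forecaster concluded that the path would therefore run in two stages over one transition state. It judged that this transition state would be central, since the breaking should have gone a long way there while the forming should have just started. For the height, the forecaster thought that opening the small ring would help and that the shift should be accessible.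

Now the path itself, followed from the reactant end. On conventions, unless something else is named, an energy here is an electronic energy at B3LYP-D3(BJ)/def2-SVP in the gas phase, and a barrier is counted from the minimum at the reactant end of the path; bond orders are Wiberg bond orders in the IAO basis.

The thing to look at near the start of the stretch is the distance from C6 to each of its two partners. In the calculation, at 25% of the stretch of the path in which the bonds change the electronic energy at B3LYP-D3(BJ)/def2-SVP in the gas phase is 47.9 kcal/mol above the minimum at the reactant end of the path, with C6-C9 at 2.56 Å (bond order 0.04), C6-C1 at 1.92 Å (0.69).

Where is the top of the path? The transition state lies at 59% of the stretch of the path in which the bonds change. The climb to it comes out as a barrier of 74.4 kcal/mol in electronic energy above the minimum at the reactant end of the path at B3LYP-D3(BJ)/def2-SVP in the gas phase. An energy at the second method on the same geometries yields a barrier of 77.5 kcal/mol in electronic energy above the minimum at the reactant end of the path at ωB97M-V/def2-TZVP//B3LYP-D3(BJ)/def2-SVP in the gas phase. Regarding this height, the blind forecast of 28.0 kcal/mol for the barrier in electronic energy above the minimum at the reactant end of the path at B3LYP-D3(BJ)/def2-SVP in the gas phase was 46.4 kcal/mol too low.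

Beyond the top, look again at the same two contacts of C6. Here, at 77% of the stretch of the path in which the bonds change the electronic energy at B3LYP-D3(BJ)/def2-SVP in the gas phase is 63.9 kcal/mol above the minimum at the reactant end of the path, with C6-C9 at 2.03 Å (bond order 0.59), C6-C1 at 2.41 Å (0.02).

Three questions remain. The blind forecast that the transition state would be central holds: judged by how far the bond changes have come, the transition state is central. Concerning the sequence of the two bonds, the forecast that C6-C1 would change before C6-C9 along the path has the numbers leaning in its favour: they put C6-C1 ahead, though not by enough on every measure for a firm call. As for the shape of the path, the forecast that the path would run in two stages does not hold: the path has a single stage.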